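`C[C-:8]([CH:2]=[CH2:7])[N+:5](C1CCCC1)=[CH2:1]`

How high is the barrier of the step below at each of three levels of theory, and how far do those values lie apart?

The reactant carries a formal negative charge on C8 and a formal positive charge on N5, and these two atoms are bonded to each other. C8 bears a methyl group and a vinyl group made up of C2 and C7. N5 bears a cyclopentyl ring and the methylene end C1. The step as drawn is `C[C-:8]([CH:2]=[CH2:7])[N+:5](C1CCCC1)=[CH2:1]>>C[C:8]1=[CH:2][CH2:7][CH2:1][N:5]1C1CCCC1`. As drawn, from left to right, this step is a 1,5-electrocyclisation of a C-vinyl azomethine ylide. The two terminal carbons C1 and C7 are the ends that meet: C1-C7 forms, and N5, C1, C7, C2 and C8 make up a five-membered ring in the product. In the same step C8-C2 rises to a double bond, while C2-C7 and N5-C1 each drop to a single bond. The methyl group stays on C8, the cyclopentyl ring stays on N5, and the product carries no formal charge.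

The saddle point and the minima on both sides were optimised at B3LYP-D3(BJ)/def2-SVP; the other two levels are single points on those geometries. What barrier does each level give for this step, and what reaction energy? Here the level is B3LYP-D3(BJ)/def2-SVP in the gas phase, energies are told in electronic energy and a barrier is measured from the reactant at its lowest located minimum, save where something else is named.

At the geometry's own level, the calculation finds an 11.2 kcal/mol barrier at B3LYP-D3(BJ)/def2-SVP in the gas phase, in electronic energy, above the reactant at its lowest located minimum. The first set of single points gives a 10.6 kcal/mol barrier at M06-2X/6-311+G(d,p)//B3LYP-D3(BJ)/def2-SVP in the gas phase, in electronic energy, above the reactant at its lowest located minimum. The second set, on those same structures, gives a 10.3 kcal/mol barrier at PBE0-D3(BJ)/def2-SVP//B3LYP-D3(BJ)/def2-SVP in the gas phase, in electronic energy, above the reactant at its lowest located minimum.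

Now the step as a whole, from reactant to product. The geometry's own level yields a -39.3 kcal/mol reaction energy at B3LYP-D3(BJ)/def2-SVP in the gas phase, in electronic energy, between the reactant and the product, each at its lowest located minimum. The first set of single points comes to a -44.3 kcal/mol reaction energy at M06-2X/6-311+G(d,p)//B3LYP-D3(BJ)/def2-SVP in the gas phase, in electronic energy, between the reactant and the product, each at its lowest located minimum. The second set comes to a -45.2 kcal/mol reaction energy at PBE0-D3(BJ)/def2-SVP//B3LYP-D3(BJ)/def2-SVP in the gas phase, in electronic energy, between the reactant and the product, each at its lowest located minimum.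

How far does each single-point barrier lie from the value at the geometry's own level? With B3LYP-D3(BJ)/def2-SVP as the reference, M06-2X/6-311+G(d,p)//B3LYP-D3(BJ)/def2-SVP moves the barrier, counted from the reactant at its lowest located minimum, by no more than 0.6 kcal/mol, in electronic energy in the gas phase: the two values count as about the same. For the second set of single points, with B3LYP-D3(BJ)/def2-SVP as the reference, PBE0-D3(BJ)/def2-SVP//B3LYP-D3(BJ)/def2-SVP moves the barrier, counted from the reactant at its lowest located minimum, by no more than 0.9 kcal/mol, in electronic energy in the gas phase: the two values count as about the same.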